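`C#CCn1cc(CN2CCCCC2)c2c[c:3]([Br:4])ccc21.[Cu:1]<-1(<-[n]2ccccc2-c2cccc[n]12)[N:2]1C(=O)CCC1`

The groups next to the metal, Cu1, are the place to begin on your question of what this step costs: `C#CCn1cc(CN2CCCCC2)c2c[c:3]([Br:4])ccc21.[Cu:1]<-1(<-[n]2ccccc2-c2cccc[n]12)[N:2]1C(=O)CCC1>>[Cu:1]<-1([Br:4])(<-[n]2c(-c3[n]1cccc3)cccc2)([N:2]1CCCC1=O)[c:3]1cc2c(n(CC#C)cc2CN2CCCCC2)cc1`. In the starting complex Cu1 carries bipyridine and a deprotonated pyrrolidinone. Both ring nitrogens of the chelate lend electrons to Cu1, while N2, the nitrogen beside the carbonyl carbon of the other ring, carries an ordinary bond to it. The partner is an indole with Br4 on C3 of its benzene ring, a propargyl group on the ring nitrogen and a piperidinylmethyl group on the pyrrole ring. At the start the two drawn molecules form a single complex, and the aryl halide is not yet bound to Cu1 at the start, and its approach is part of the climb. What happens here is the cleavage of an aryl-halogen bond at a neutral copper complex, an oxidative addition. By the drawing, Cu1-C3 and Cu1-Br4 form, and C3-Br4 breaks. Both energies and geometries were computed with OrbMol v2, a neural network potential. The complex was taken as a singlet throughout.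

The forecaster had the structures, the type of step, the method and a remark on the start, but no number. It reasoned that the bipyridine and the anionic amidate nitrogen N2 both pushed density onto an electron-rich Cu1, and that this amidate donation made insertion into C3-Br4 possible at all, though copper held its d electrons tightly and giving them up remained costly. It judged the indole an electron-rich arene whose ring nitrogen donated into the ring, which made C3 a poorer acceptor and pushed the barrier up a little, while the propargyl and piperidinylmethyl groups lay too remote from C3 to matter much. It also counted the stacking and dispersion gain of the arene lying beside the complex, a gain lost on the way to the saddle point, along with the charge separation developing as the bromide took on negative charge. It pictured the product as a copper species with a weak metal-bromide bond, lying clearly above the start in energy. The forecaster reasoned that a step ending above its start pointed to a late saddle point, with the bond from Cu1 to C3 almost formed and C3-Br4 stretched well beyond its normal length.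

Now to the answer for your question, told first through the energies and then through the atoms around Cu1. OrbMol v2 approximates ωB97M-V/def2-TZVPD, and a small network trained at this level on like steps corrected the electronic energies. Zero-point energy is left out of the electronic energies. Counting starts at the starting minimum, with gas-phase electronic energy. The step carries a barrier that comes to 28.3 kcal/mol. The barrier is counted from a single conformer and arrangement of the partners, and a lower one is not ruled out. The guess for the barrier, 30.0 kcal/mol, proved 1.7 kcal/mol too high. The second minimum sits 23.3 kcal/mol above the first. For end minus start the guess stood at 15.0 kcal/mol, 8.3 kcal/mol too low. Just this step of the cycle was computed.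

The atoms around the metal tell the rest, beginning with the bond that breaks. At the top C3-Br4 comes to 2.42 Å; it is 1.90 Å at the outset and 3.03 Å at the finish. The guess of 2.20 Å for C3-Br4 at the saddle lay 0.22 Å too short. Turn next to the bond from the metal to the indole carbon. Cu1-C3 runs from 1.96 Å at the top to 1.91 Å at the finish. The guess for Cu1-C3 in the transition structure, 1.99 Å, came out 0.03 Å too long. The drawing of the finish puts Cu1 among the chelate, N2, C3 and Br4, and the bromine now sits on the metal. At the top Cu1-Br4 is 2.31 Å, at the finish 2.33 Å. The angle C3-Cu1-Br4 is 69° at the top and 91° at the finish. The amidate stays on Cu1 the whole way. At the top Cu1-N2 is 1.97 Å, at the finish 1.89 Å. The angle N2-Cu1-C3 passes from 90° at the top to 81° at the finish. Copper holds one nitrogen of the chelating ligand only loosely at the end of this step.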